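`C/[N:6]=[CH:3]/[C:4](Oc1ccccc1)=[C:8](C)[CH3:2]`

H2-N6 has to be made and H2-C2 has to be broken: these are the bonds that form and break in `C/[N:6]=[CH:3]/[C:4](Oc1ccccc1)=[C:8](C)[CH3:2]>>C[NH:6]/[CH:3]=[C:4](/Oc1ccccc1)[C:8](C)=[CH2:2]`. The step drawn here, read from left to right, is a [1,5] sigmatropic shift of hydrogen from a methyl group, cis to the imine carbon and facing the lone pair of nitrogen, to the nitrogen of a 1-azadiene, giving a dienamine.

What sits at the reacting atoms of the reactant? In `C/[N:6]=[CH:3]/[C:4](Oc1ccccc1)=[C:8](C)[CH3:2]`, C2 is a methyl carbon on C8, and it holds H2. C8 bears a second methyl group and is double-bonded to C4. C4 carries the phenoxy group, whose oxygen links the phenyl ring to C4, and it is single-bonded to C3. C3 carries one hydrogen and is double-bonded to N6. N6 bears a methyl group and, as drawn, no hydrogen.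

Which bonds between the heavy atoms change as drawn? C2-C8 rises to a double bond and C8-C4 drops to a single bond. C4-C3 rises to a double bond and C3-N6 drops to a single bond.

What is new in the product? In `[CH2:2]=[C:8](C)/[C:4](=[CH:3]\[NH:6]C)Oc1ccccc1`, C2 is a methylene end bearing two hydrogens, and N6 bears the former H2 beside its methyl group and C3.

On geometries from B3LYP-D3(BJ)/def2-SVP throughout: electronic energies in the gas phase, with barriers from the reactant at its lowest located minimum. From M06-2X/def2-TZVP to ωB97M-V/def2-TZVP this step's barrier goes from 30.6 kcal/mol to 31.2 kcal/mol: by +0.6 kcal/mol. The moves of 193 steps computed alike in its class have the median +0.5 kcal/mol; the middle eight tenths reach from +0.2 kcal/mol to +0.8 kcal/mol: this step lies inside that span. For a next step computed alike expect the barrier at ωB97M-V/def2-TZVP within 0.3 kcal/mol of its barrier at M06-2X/def2-TZVP plus the class's median: among the steps counted the allowance covered eight of ten or more. With no median added, this step's two barriers, 30.6 kcal/mol and 31.2 kcal/mol, are 0.6 kcal/mol apart; with the median added the sum reads 31.1 kcal/mol and misses by 0.1 kcal/mol: within the allowance. The 193 steps counted include this step.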